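Looking at `[C@@H]([C@@H]1CC(=NO1)Br)(NC(OCc1ccccc1)=O)[C:9](=O)[O-:5].N(C(=O)[CH2:4][Cl:1])C>>[C:9](=O)([C@@H](NC(OCc1ccccc1)=O)[C@H]1ON=C(C1)Br)[O:5][CH2:4]C(=O)NC.[Cl-:1]`, the forecaster pictured a bare anion meeting a neutral molecule. The change drawn is a substitution of halide by a carboxylate.

Reading the drawing: O5 is a carboxylate oxygen of the substrate, bonded to C9, and it carries the negative charge as drawn. C4 is the methylene carbon of the chloroacetamide, bonded to Cl1 and to the amide carbonyl carbon. O5-C4 forms and C4-Cl1 breaks. On the product side O5 bridges C9 and C4 in an ester, and Cl1 appears as chloride. The rest of the substrate, a benzyl carbamate and a five-membered ring with bromine on it, keeps its drawn bonds on both sides.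

Now the forecaster's reasoning, kept apart from everything computed. The forecaster reasoned that the bare carboxylate should be very reactive, and that ion-dipole attraction should offset much of the intrinsic cost of the displacement. It expected the neighbouring amide carbonyl to help as well. Against that, the forecaster argued that a delocalised carboxylate should be a weak nucleophile. It expected the electron-poor bromo ring to reduce the basicity slightly. The forecaster thought that the carbamate hydrogen should calm the carboxylate internally, and that this contact should be partly sacrificed at the transition state. The forecaster argued that the barrier should be the electronic energy of the transition state over the separated partners plus the free-energy cost of bringing two molecules together. The forecaster pictured C4-Cl1 stretched past its normal length at the transition state, and it expected O5-C4 to be longer than the finished bond.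

One convention before any energy: the zero is the isolated molecules, in gas-phase free energy (Grimme's treatment of low modes, at 298 K and 1 atm), save where noted. The structures and energies were produced by the neural network potential OrbMol v2.

For the climb, the computation returns a barrier that comes to 20.4 kcal/mol. The blind guess of 16.0 kcal/mol for the barrier came out 4.4 kcal/mol too low. Comparing the two sides gives a 14.5 kcal/mol reaction energy between the separate, relaxed molecules of both sides. A single starting conformer lies behind the barrier.

Next, the bonds at the transition state. GFN2-xTB supplied charges and Wiberg bond orders. The computed structure has a bond order of 0.43 for O5-C4 at the saddle point, a bond order of 0.39 for C4-Cl1 and a bond order of 1.37 for C9-O5. The substrate has given up charge at the saddle point, and the chloroacetamide has taken up charge at the transition state. The three atoms of the displacement line up with O5-C4-Cl1 at 174° at the transition state.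

Last come the distances, one bond at a time. The reactant side has C4-Cl1 at 1.78 Å at the path's start, and the saddle point has C4-Cl1 of length 2.39 Å in the transition structure. The forecast of 2.22 Å for C4-Cl1 was 0.17 Å too short. For the new bond, the product has O5-C4 of length 1.44 Å in the path's last minimum. The saddle point shows O5-C4 of length 1.87 Å in the transition structure. The guess of 1.98 Å for O5-C4 came out 0.11 Å too long. The potential stands in for ωB97M-V/def2-TZVPD. The uphill reaction energy belongs to the gas phase, where nothing solvates the small halide ion; in a polar solvent such an alkylation as a rule runs downhill.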